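Let's begin with what you can read off the drawing. Here is one pair of partners: `CO[c:3]1o[cH:6][cH:8][cH:5]1` and `CN(C)C(=O)C[CH:4]=[O:2]`. What sits on the reacting atoms? C3 of the furan ring carries the methoxy group, C6 carries a hydrogen, and C4 is the aldehyde carbon, double-bonded to O2. Now the reaction as drawn: `CO[c:3]1o[cH:6][cH:8][cH:5]1.CN(C)C(=O)C[CH:4]=[O:2]>>CO[C@:3]12O[C@H:6]([CH:8]=[CH:5]1)[C@H:4](CC(=O)N(C)C)[O:2]2`. Two bonds form, C6-C4 and C3-O2. In the product, C8-C5 rises to a double bond, while C6-C8, C5-C3 and C4-O2 each drop to a single bond.

Where is the change? It sits on the methylene bonded to C4, one atom removed from the reacting atoms. Here that methylene bears the dimethylcarbamoyl group, and in the other aldehyde, `c1coc(C[CH:4]=[O:2])c1`, it bears a 2-furyl ring.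

What would you forecast from these structures alone? The forecaster reasoned that the furan ring would donate into the aldehyde carbonyl, and it argued that a stronger acceptor should lower the barrier. The forecaster judged the amide carbonyl a stronger withdrawing unit than the furyl ring. That pull should reach the aldehyde inductively through the methylene and should leave C4 more electrophilic. The forecaster expected the dimethylcarbamoyl member to have the lower barrier, and it guessed a definite size for the gap.

Unless something else is named, an energy here is an electronic energy at ωB97M-V/def2-TZVP on geometries from B3LYP-D3(BJ)/def2-SVP in the gas phase and a barrier is counted from the separated molecules. The members are compared by their endo transition states, and the exo ones are left out. On the order of the two members, the blind forecast that the dimethylcarbamoyl member would have the lower barrier does not hold: the barrier in electronic energy above the separated molecules at ωB97M-V/def2-TZVP//B3LYP-D3(BJ)/def2-SVP in the gas phase for the dimethylcarbamoyl member, 13.4 kcal/mol, is higher than that for the 2-furyl member, 12.0 kcal/mol. The blind forecast of 1.5 kcal/mol for the gap by which the dimethylcarbamoyl member would lie below the other, both barriers taken in electronic energy above the separated molecules at ωB97M-V/def2-TZVP//B3LYP-D3(BJ)/def2-SVP in the gas phase, came out 2.9 kcal/mol too large. Across the pair, the barrier in electronic energy above the separated molecules at ωB97M-V/def2-TZVP//B3LYP-D3(BJ)/def2-SVP in the gas phase of the dimethylcarbamoyl member lies 1.4 kcal/mol above that of the 2-furyl member.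

What do the two transition states look like? Bond orders are Wiberg bond orders in the IAO basis and charges are IAO charges, at B3LYP-D3(BJ)/def2-SVP. The varied group hangs off the carbon next to C4. The bonds to ask about are therefore C6-C4, and then C3-O2. How do they stand in the 2-furyl member? At the transition state of the 2-furyl member, C6-C4 is further along than C3-O2. And in the dimethylcarbamoyl member? At the transition state of the dimethylcarbamoyl member, C3-O2 is less advanced than C6-C4. Where on the path do these saddle points sit? The transition state is central in both members. What about the charges on the reacting atoms, and how evenly the bonds change? The two members are about the same in the mean share of their change in bond order that the two forming bonds have made, the charge on C6, the charge on C3, the charge on C4, the charge on O2 and the synchronicity, all at the transition state.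

Where does the step end? The two products are `CO[C@@]12C=C[C@@H](O1)[C@H](CC(=O)N(C)C)O2` and `CO[C@]12C=C[C@H](O1)[C@@H](Cc1ccco1)O2`. The reaction energy in electronic energy between the separate, relaxed molecules of the two sides at ωB97M-V/def2-TZVP//B3LYP-D3(BJ)/def2-SVP in the gas phase for the dimethylcarbamoyl member, -7.2 kcal/mol, is higher than that for the 2-furyl member, -8.5 kcal/mol. One last comparison takes you to the energies on the geometry method alone: the barrier in electronic energy above the separated molecules at B3LYP-D3(BJ)/def2-SVP in the gas phase for the 2-furyl member, 9.9 kcal/mol, and that for the dimethylcarbamoyl member, 10.7 kcal/mol, are about the same.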